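The bonds to be made and broken in `C[C:2](N)=[O:1].C/[N:5]=[CH:4]\N>>C[N:5]1[C:2](C)(N)[O:1][CH:4]1N` lie among four labelled atoms: N5, C2, O1 and C4. What changes in this step is this: a carbon-nitrogen bond forms, a carbon-oxygen bond forms, a carbon-nitrogen double bond becomes a single bond and a carbon-oxygen double bond becomes a single bond; the class of this step holds steps that start from two molecules, taken from a public data set and computed anew, that share one pattern of such changes with it. In the steps of one class the same bonds change and the same ones share an atom; the members have at most 9 non-hydrogen atoms.

One reactant is acetamide: its carbonyl carbon C2 is doubly bonded to O1 and carries a methyl group and an amino group. The other reactant is a formamidine: C4 carries a hydrogen and an amino group and is doubly bonded to N5, and N5 carries a methyl group. The imine nitrogen N5 attacks the carbonyl carbon C2, and the new bond N5-C2 forms. The carbonyl oxygen O1 attacks C4, and the new bond C4-O1 forms. C2-O1 drops to a single bond, and C4-N5 drops to a single bond. At the saddle point the reacting atoms form a ring of four atoms. New in the product is a saturated ring closed through N5, C2, O1 and C4: C2 now bears its methyl and amino groups beside the two ring heteroatoms, and C4 bears its hydrogen and amino group beside the same two.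

In this class two molecules meet at the saddle point; level, geometries and harmonic frequencies: B3LYP-D3(BJ)/def2-SVP, gas phase; both barriers count from the separated molecules. The zero-point energy is the vibrational energy left at absolute zero; the saddle point's share less the starting point's is added to the electronic barrier. A correction of +2.3 kcal/mol leads from this step's barrier of 36.2 kcal/mol in electronic energy to 38.5 kcal/mol with zero-point energy. Among 46 steps of this class the correction runs from +0.9 kcal/mol to +2.3 kcal/mol in four cases of five, with +1.6 kcal/mol as its median; the step told here lies at the upper end of that range. With only the electronic barrier of a further step in hand: add 1.6 kcal/mol, keep 0.7 kcal/mol as margin; at least four of five counted steps lay inside. Applied here the rule yields 37.8 kcal/mol, the calculation 38.5 kcal/mol; that leaves 0.7 kcal/mol, which is inside the margin.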